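The ring of reacting atoms at the saddle point of `[H]/N=N\N=[C:8]=[O:6].[H][H]>>[H]/N=N\N=[CH:8]\[OH:6]` has four atoms: C8, Ha, Hb and O6. The bonds that change in this step: a carbon-hydrogen bond forms, a hydrogen-oxygen bond forms, a hydrogen-hydrogen bond breaks and a carbon-oxygen double bond becomes a single bond; the members of its class, steps that start from two molecules, drawn from a public data set and recomputed here, share this pattern. The class takes in which changing bonds share an atom and leaves out all else in a structure; in size the members go up to 9 non-hydrogen atoms.

What are the two molecules? One, `[H]/N=N\N=[C:8]=[O:6]`, is an open chain of three nitrogen atoms that ends in an isocyanate group. A hydrogen stands on the outer nitrogen of the chain, and the nitrogen at the other end is double-bonded to C8. The other, `[H][H]`, is the hydrogen molecule: Hb and Ha are joined by a single bond, and neither atom has another neighbour.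

What do the two reacting heavy atoms hold at the start? C8 has two neighbours, the chain nitrogen and O6, with a double bond to each, and it bears no hydrogen. O6 is a terminal oxygen, bonded to C8 alone.

Which hydrogen ends up on which atom? Ha is bound by carbon, in the new bond C8-Ha. Hb is bound by oxygen, in the new bond O6-Hb. Hb-Ha breaks, and C8-O6 drops to a single bond.

What is new in the product, `[H]/N=N\N=[CH:8]\[OH:6]`? The carbon of the former isocyanate group now has three neighbours: it bears a hydrogen and a hydroxyl group made up of O6 and Hb.

Measured from the separated molecules, the two barriers share one level, B3LYP-D3(BJ)/def2-SVP, which also gave geometries and harmonic frequencies; each gas counts as ideal, 1 atm, 298.15 K; in this class two molecules meet at the saddle point. A free energy of activation holds more than the electronic barrier: the changes in zero-point energy and thermal enthalpy, and the entropy change times minus the temperature. The electronic barrier of this step, 63.5 kcal/mol, becomes 72.5 kcal/mol in free energy: the correction amounts to +9.0 kcal/mol. Taken alone the entropy term amounts to +8.8 kcal/mol; joining two freely moving molecules into one unit at the saddle point trades translation and rotation for vibration. 44 of this class's steps give a median correction of +8.9 kcal/mol; their middle four fifths span +8.0 kcal/mol to +10.2 kcal/mol; the step told here lies inside that range. To estimate a further step of this class, add 8.9 kcal/mol to its electronic barrier and expect to be within 1.3 kcal/mol, as for at least four in five counted steps. This step's own sum, 72.4 kcal/mol, misses the computed 72.5 kcal/mol by 0.1 kcal/mol: inside the margin.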